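How close does the tert-butyl radical come to the methylene carbon of the substrate at the saddle point, and how high is the barrier to getting there?

The reaction as drawn is `c1(S)c2ncn(c2ncn1)CC[C@]1(C[C:2](=[CH2:9])C(O1)=O)CC.C[C:3](C)C>>C1(=O)O[C@@](CCn2cnc3c(ncnc32)S)(C[C:2]1[CH2:9][C:3](C)(C)C)CC`. What happens here is an addition of a carbon radical to the methylene end of an alkene that bears a carbonyl group.

The substrate holds a five-membered ring of four carbons and one oxygen, and one of those carbons is a carbonyl carbon bonded to the ring oxygen. The ethyl group and the chain to the fused nitrogen rings stand on the ring carbon that bears the ring oxygen. C2 is a ring carbon next to the carbonyl carbon, and it carries C9 as an exocyclic methylene group. C3 is the central carbon of the tert-butyl radical, with three methyl groups and the unpaired electron.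

One bond forms, C9-C3. No bond breaks as drawn: C9-C2 drops to a single bond, and in the product the unpaired electron stands on C2.

How long is the forming bond at the transition state, and how long is C9-C2 beside it? The optimised transition state has C9-C3 at 2.37 Å in the transition state, with C9-C2 at 1.35 Å at the saddle. The flanking structures have C9-C2 of length 1.32 Å at the path's start and C9-C2 measuring 1.48 Å at the end of the path. For the other bond, the calculation yields a C9-C3 separation of 1.55 Å at the product end of the path.

How high is the barrier, and where does the step end? For the energies, the measure is gas-phase electronic energy, from the complex of the two partners. A neural network potential named OrbMol v2 gave the geometries and energies. The calculation gives a barrier that comes to 4.2 kcal/mol. The balance of the step is a reaction energy that comes to -26.1 kcal/mol from the first minimum to the last. One arrangement and conformer of the partners was followed, and a lower one may exist. The potential imitates ωB97M-V with def2-TZVPD.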